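Looking at `CC(=O)c1ccc([C:8]2=[CH:2][C@@H:3]([SiH3:5])[CH:9]=[CH:1]2)cc1>>CC(=O)c1ccc([C:8]2=[CH:1][C@H:9]([SiH3:5])[CH:3]=[CH:2]2)cc1`, which bonds change, and what barrier does the step have?

The bond to make is Si5-C9 and the bond to break is Si5-C3. As drawn, from left to right, this step is a [1,5]-sigmatropic shift of a silyl group around a cyclopentadiene ring.

Start with the reactant. It holds a five-membered carbon ring, and going round that ring you meet C8, C2, C3, C9 and C1. One ring double bond joins C8 and C2, and the other joins C9 and C1. C3 is the one saturated ring carbon: it bears the silyl group, with three hydrogens on silicon, and one hydrogen of its own. C9, C1 and C2 each bear one hydrogen. C8 bears no hydrogen. It carries a benzene ring instead, and that benzene ring has an acetyl group at the position para to C8.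

Now look at where the silyl group has to go. C3 and C9 are direct neighbours in the ring, so silicon passes to the adjacent ring carbon. C8 lies across the ring from that pair: it is bonded to C2 and C1, and the benzene ring stands on neither C3 nor C9.

The ring bonds have to change as well. C3-C2 rises to a double bond, and C1-C8 rises to a double bond. C9-C1 drops to a single bond, and C8-C2 drops to a single bond.

In the product, C9 is the saturated ring carbon, bearing the silyl group and one hydrogen, and C3 is now a ring carbon of a double bond, bearing one hydrogen.

Electronic energies in the gas phase, barriers from the reactant at its lowest located minimum; both levels on geometries from B3LYP-D3(BJ)/def2-SVP. This step's barrier is 14.3 kcal/mol at B3LYP-D3(BJ)/def2-SVP and 12.7 kcal/mol at ωB97M-V/def2-TZVP: it moves by -1.6 kcal/mol. The class's own record, 212 steps computed alike: a median move of -1.7 kcal/mol, eight of ten from -2.6 kcal/mol to -1.3 kcal/mol: this step lies inside that span. Add the class's median to a barrier at B3LYP-D3(BJ)/def2-SVP: in eight of ten or more of these steps the sum lay within 0.9 kcal/mol of the barrier at ωB97M-V/def2-TZVP; on a next step of the class allow for as much. For this step the sum is 12.6 kcal/mol and the barrier at ωB97M-V/def2-TZVP 12.7 kcal/mol: 0.1 kcal/mol apart, within the allowance.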